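`C[C:5](=[O:8])[SiH2:2]c1ccc(C#N)cc1`

Si2-O8 forms and Si2-C5 breaks in the reaction `C[C:5](=[O:8])[SiH2:2]c1ccc(C#N)cc1>>C[C:5][O:8][SiH2:2]c1ccc(C#N)cc1`. As drawn, from left to right, this step is a 1,2-shift of silicon from carbon to oxygen in an acylsilane. The reactant, `C[C:5](=[O:8])[SiH2:2]c1ccc(C#N)cc1`, has its carbonyl group at C5 and O8. C5 carries a methyl group and is joined by a single bond to Si2. Besides C5, Si2 bears two hydrogen atoms and a benzene ring, and the ring carries a cyano group at the position para to silicon. The product is `C[C:5][O:8][SiH2:2]c1ccc(C#N)cc1`. Si2 passes from C5 to O8. C5-O8 drops to a single bond. C5 in the product is drawn with two neighbours, the methyl carbon and O8, with no hydrogen and no formal charge. It is a carbene centre. O8, terminal in the reactant, now bridges C5 and Si2. Barriers are heights above the reactant at its lowest located minimum; barriers are told in electronic energy, at B3LYP-D3(BJ)/def2-SVP; a solvent model enters by single points alone, on the geometries optimised in the gas phase. This step's barrier stands at 34.8 kcal/mol in the gas phase and at 36.0 kcal/mol in a conductor-like polarizable continuum model of acetonitrile: a change of +1.2 kcal/mol. Taking the 105 counted steps of the class together, the same change of medium shifts the barrier by +1.0 kcal/mol in the median, and by +0.2 kcal/mol to +1.7 kcal/mol in eight of ten; this step, itself counted, lies within that span. If a further step of this class is in question, add 1.0 kcal/mol to its barrier in the gas phase to estimate the one in the conductor-like model of acetonitrile, in most cases within 0.8 kcal/mol, the span's greatest distance from the median; what the margin covers is the shift's spread among the counted steps, not a model's error; with 0.8 kcal/mol of margin on 1.0 kcal/mol, eight cases of ten share the sign of the shift, while its size runs from +0.2 kcal/mol to +1.7 kcal/mol. This step's barrier by the rule is 34.8 kcal/mol plus 1.0 kcal/mol, which is 35.8 kcal/mol, beside 36.0 kcal/mol computed in the conductor-like model of acetonitrile, and that leaves 0.2 kcal/mol, inside the margin; without the 1.0 kcal/mol of the rule the gap is 1.2 kcal/mol.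

How often such an estimate holds was counted on some computed cases of the class; for further cases it may hold less often.

On the same geometries the more reliable ωB97M-V/def2-TZVP gives this step a gas-phase barrier of 26.9 kcal/mol.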